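A: Take the step as drawn: `CCc1cc(C)[c:9]([N:2]=[N+:4]=[N-:6])[n:1]c1>>CCc1cc(C)[c:9]2[n:1](c1)[n:6][n:4][n:2]2`. On the left, C9 carries the azide chain: N2 is bonded to C9, N4 stands in the middle, and N6 is the terminal nitrogen. C9 has two ring neighbours, the ring nitrogen N1 and a ring carbon with a methyl group.
B: Place the ethyl group.
A: Its ring carbon is separated from N1 by one ring carbon. N1 itself carries no group, and in the left drawing it has only its two ring bonds.
B: Now the formal charges.
A: On the left, N4 is drawn with a plus and N6 with a minus. On the right, `CCc1cc(C)[c:9]2[n:2][n:4][n:6][n:1]2c1`, no atom is drawn with a charge.
B: Name the bonds that must change.
A: N1-N6 forms, and no drawn bond breaks. N6 then stands between N1 and N4. The right drawing holds a five-membered ring with four nitrogens, fused to the six-membered ring.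
A: The step drawn here, read from left to right, is an azide-tetrazole ring closure.
B: Then the conventions for the numbers.
A: For the energies, unless something else is named, an energy here is an electronic energy at B3LYP-D3(BJ)/def2-SVP in the gas phase and a barrier is counted from the minimum at the reactant end of the path. For the bonds, the charges are IAO charges and the bond orders are of Wiberg's kind, in the IAO basis. In the right drawing C9-N2 gains double-bond character.
B: Watch N1-N6 along the path.
A: In the calculation, 3% into the stretch of the path in which the bonds change, the electronic energy at B3LYP-D3(BJ)/def2-SVP in the gas phase stands at 13.9 kcal/mol above the minimum at the reactant end of the path; N1-N6 is 2.44 Å long (bond order 0.10).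
B: Where does the transition state lie?
A: The transition state is reached at 46% of the stretch of the path in which the bonds change.
B: How high does the path stand there?
A: The calculation gives a barrier of 19.6 kcal/mol above the minimum at the reactant end of the path, in electronic energy at B3LYP-D3(BJ)/def2-SVP in the gas phase. Beside that stands a barrier of 19.3 kcal/mol above the minimum at the reactant end of the path, in electronic energy at ωB97M-V/def2-TZVP//B3LYP-D3(BJ)/def2-SVP in the gas phase.
B: How far has N1-N6 come at the transition state?
A: Early or late is judged here by the bond order: the forming bond has come 36% of its way at the transition state (early under 40%, late over 60%), which makes it early; the place on the way, in per cent of the stretch, is a second measure.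
B: At which place on the stretch does N1-N6 reach the middle of its change?
A: N1-N6 is half changed at 60% of the stretch of the path in which the bonds change. The path runs in one stage.
B: What do N1 and N6 show beyond the transition state?
A: On the computed path, 97% into the stretch of the path in which the bonds change, the electronic energy at B3LYP-D3(BJ)/def2-SVP in the gas phase stands at 4.4 kcal/mol above the minimum at the reactant end of the path; N1-N6 is 1.44 Å long (bond order 1.10). At 97% of that stretch the path is not yet at its end: the energy there lies 4.7 kcal/mol above the minimum at the product end of the path. The step has a reaction energy of -0.3 kcal/mol between the minima at the two ends of the path, in electronic energy at B3LYP-D3(BJ)/def2-SVP in the gas phase.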